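One group is the whole difference between these two reactants: the 4-cyanophenyl member, `N#Cc1ccc([C:11]2=[CH:7][CH2:5][CH:3]=[CH:1][CH2:4]2)cc1`, carries a 4-cyanophenyl group on C11, and the fluoro member, `F[C:11]1=[CH:7][CH2:5][CH:3]=[CH:1][CH2:4]1`, carries a fluorine atom on that same carbon. Everything else is shared. Each is a six-membered ring with two double bonds, and in each the same thing happens in one reaction step: C4-H4 breaks, H5-C5 breaks, H5-H4 forms, and the ring is left with a hydrogen molecule gone.

Where does the group sit relative to all this? C11 has no hydrogen to give up, yet it is a ring atom whose bonds change order in the step. It is bonded directly to C4, the carbon that gives up H4. C5 stands two bonds away from C11, with C7 between them.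

That leaves you with three open questions. Does the change of group touch the barrier, and in which direction? Does it act on C4-H4, right beside it, in a different way from H5-C5 across the ring? And does the end of the step move?

Take the barrier, and you need the ground rules for energies. Unless something else is named, an energy here is an electronic energy at ωB97M-V/def2-TZVP on geometries from B3LYP-D3(BJ)/def2-SVP in the gas phase, and a barrier is counted from the reactant at its lowest located minimum. For this pair, from the fluoro member to the 4-cyanophenyl member the barrier in electronic energy above the reactant at its lowest located minimum at ωB97M-V/def2-TZVP//B3LYP-D3(BJ)/def2-SVP in the gas phase goes down by 4.3 kcal/mol, from 53.7 kcal/mol to 49.4 kcal/mol.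

Now go to each transition state. By bond order is meant the Wiberg bond order in the IAO basis, at B3LYP-D3(BJ)/def2-SVP. How long are the two breaking bonds in the fluoro ring? In the optimised structure, H5-C5 at the transition state of the fluoro member, 1.50 Å, and C4-H4, 1.50 Å, are about the same. And how far has each come? At the transition state of the fluoro member, C4-H4 and H5-C5 are about equally far along.

Ask the same two questions of the 4-cyanophenyl ring. Its optimised structure has this: H5-C5 at the transition state of the 4-cyanophenyl member, 1.51 Å, and C4-H4, 1.50 Å, are about the same. As for progress, at the transition state of the 4-cyanophenyl member, H5-C5 and C4-H4 are about equally far along.

Now set the members side by side, bond by bond, with the new bond H5-H4 included. Here the two members are about the same in the H5-H4 distance, the H5-C5 distance, the C4-H4 distance, the share of its change in bond order that H5-H4 has made, the share of its change in bond order that H5-C5 has made and the share of its change in bond order that C4-H4 has made, all at the transition state. Where on the path does the saddle point stand? The transition state is central in both members.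

Where does the step end? In the calculation, the reaction energy in electronic energy between the separate, relaxed molecules of the two sides at ωB97M-V/def2-TZVP//B3LYP-D3(BJ)/def2-SVP in the gas phase for the 4-cyanophenyl member, 0.8 kcal/mol, is lower than that for the fluoro member, 2.4 kcal/mol.

Finally, go back to the two barriers and read this beside the gap you began with: the barrier in electronic energy above the reactant at its lowest located minimum at B3LYP-D3(BJ)/def2-SVP in the gas phase for the fluoro member, 50.2 kcal/mol, is higher than that for the 4-cyanophenyl member, 46.3 kcal/mol.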